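How far can the median of a class stand in for one of its members? The question is taken up for a single rearrangement, read from its drawings before a number is consulted.

The reactant `C[C:6](N)([O:7]O)[CH2:9][CH3:5]` carries four substituents on C6: an unlabelled carbon, the amino nitrogen, the oxygen O7 of the hydroperoxy group, and the methylene carbon C9, which in turn holds the terminal carbon C5. In the product `C[C:6](N)([CH3:5])[CH2:9][O:7]O` the two labelled substituents have exchanged places. C5 now sits on C6, and O7 now sits on C9, with its outer oxygen still attached. Read bond by bond, C6-C5 forms and C9-O7 forms, while C9-C5 breaks and C6-O7 breaks. The four reacting atoms C6, O7, C9 and C5 make up a ring of four atoms at the transition state. Reactant and product are isomers, and one molecule goes in.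

What do the members share?

What makes these reactions one class: C6-C5 and C9-O7 form, and C9-C5 and C6-O7 break; one reactant molecule; the RGD1 data set, computed anew at B3LYP-D3(BJ)/def2-SVP. Nothing else is shared by rule. The numbers of the class are counted over the 57 reactions of this class from the RGD1 data set that we have computed anew, each with a path of our own that joins its two ends.

The geometry comes before the energies. Where do the two carbon-oxygen contacts lie among these saddle points? For the forming contact the statistics yield a median C9-O7 length of 2.38 Å at the transition states of the class, flanked by a 10th-percentile C9-O7 length of 1.96 Å and a 90th-percentile C9-O7 length of 2.48 Å. For the breaking contact they yield a median C6-O7 length of 2.18 Å and a 10th-percentile C6-O7 length of 1.93 Å.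

What do these statistics say when turned on the present molecule? On the oxygen side, the class card's estimate of 2.39 Å for C9-O7 at the transition state, made without this reaction, came out 0.41 Å too long, and the class card's estimate of 2.17 Å for C6-O7 at the transition state, made without this reaction, came out 0.27 Å too short. On the carbon side, the class card's estimate of 2.15 Å for C6-C5 at the transition state, made without this reaction, came out 0.09 Å too short, and the class card's estimate of 2.23 Å for C9-C5 at the transition state, made without this reaction, came out 0.20 Å too long. The optimised saddle point itself has C6-C5 at 2.24 Å and C9-O7 at 1.98 Å and C9-C5 at 2.03 Å and C6-O7 at 2.44 Å at the transition state.

Distances alone do not tell how far a bond has changed, and a second yardstick is needed: by bond order is meant the Wiberg bond order in the IAO basis, at B3LYP-D3(BJ)/def2-SVP. Which of the two breaking bonds has gone further? By this yardstick, at the transition state, C6-O7 is further along than C9-C5. Set against the forming contact at the same oxygen, C6-O7 is further along than C9-O7 at the transition state. For the migrating carbon, at the transition state, C6-C5 is less advanced than C9-C5. As for the place of the barrier top along the path, the saddle point is central.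

Only now do the energies enter, and their convention must be fixed: unless something else is named, an energy here is an electronic energy at ωB97M-V/def2-TZVP on geometries from B3LYP-D3(BJ)/def2-SVP in the gas phase, and a barrier is counted from the minimum at the reactant end of the path. The anchor is a median barrier of the class of 86.7 kcal/mol in electronic energy above the minimum at the reactant end of the path. It is a median, a statistic of the count, and it is not this reaction's barrier. How close does it come when this molecule is withheld from the count? In that test, the class card's estimate of 86.6 kcal/mol for the barrier in electronic energy above the minimum at the reactant end of the path at ωB97M-V/def2-TZVP//B3LYP-D3(BJ)/def2-SVP in the gas phase, made without this reaction, came out 5.4 kcal/mol too low. What is the card's own record of such misses? Over the set it stands at a mean absolute error of 4.1 kcal/mol for the card's own estimate of the barrier in electronic energy (the median of the other members), each member left out in turn. The estimate is a statistic, and the molecule's own values come from its own path. Between its two isomers the calculation finds a reaction energy of 10.9 kcal/mol in electronic energy between the minima at the two ends of the path at ωB97M-V/def2-TZVP//B3LYP-D3(BJ)/def2-SVP in the gas phase. For the climb to the four-atom ring it arrives at a barrier of 92.0 kcal/mol in electronic energy above the minimum at the reactant end of the path at ωB97M-V/def2-TZVP//B3LYP-D3(BJ)/def2-SVP in the gas phase.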